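Which groups sit on or next to the reacting atoms in `C[C:2](=O)[O:7]/[C:4](C)=[CH:8]\[C:6](C1OCCO1)=[O:9]>>C[C:2](=O)[O:9]/[C:6](C1OCCO1)=[CH:8]\[C:4](C)=[O:7]`? As drawn, from left to right, this step is a 1,5-shift of an acyl group between the two oxygens of an enol ester of a 1,3-dicarbonyl compound.

What does the reactant carry at each of these atoms? An acetyl group, with C2 as its carbonyl carbon, is joined through O7 to C4. C4 also bears a methyl group and stands in a double bond to C8, a carbon that bears one hydrogen. C8 is joined to C6, a ketone carbon that holds O9 in a double bond and bears a dioxolane ring.

What is that ring? It has five atoms: two oxygens, two methylene carbons, and the carbon between the two oxygens, which is the one joined to C6.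

How are the two oxygens linked? O7 and O9 are connected through the three carbons C4, C8 and C6, and the double bond is drawn with O7 and C6 on the same side.

Which bonds change? The O9-C2 bond forms and the O7-C2 bond breaks, while C2 keeps its methyl group and its own carbonyl oxygen. C6-C8 rises to a double bond and C4-O7 rises to a double bond. O9-C6 drops to a single bond and C8-C4 drops to a single bond. The dioxolane ring and the methyl group on C4 keep all their bonds.

What is new in the product, `C[C:4](=[O:7])/[CH:8]=[C:6](\[O:9][C:2](C)=O)C1OCCO1`? C6 now bears the acetyloxy group through O9, next to the dioxolane ring, and C4 is a ketone carbon with O7 as its carbonyl oxygen. The double bond from C6 to C8 is drawn with O9 and C4 on the same side.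

Both barriers are electronic energies in the gas phase, counted from the reactant at its lowest located minimum, on geometries from B3LYP-D3(BJ)/def2-SVP. This step's barrier is 16.9 kcal/mol at M06-2X/def2-TZVP and 14.6 kcal/mol at ωB97M-V/def2-TZVP: it moves by -2.3 kcal/mol. Eight of ten of the 160 steps of its class computed alike show a move between -2.6 kcal/mol and -1.7 kcal/mol, with a median of -2.1 kcal/mol: this step lies inside that span. Add the class's median to a barrier at M06-2X/def2-TZVP: in eight of ten or more of these steps the sum lay within 0.5 kcal/mol of the barrier at ωB97M-V/def2-TZVP; on a next step of the class allow for as much. On this step itself 16.9 kcal/mol with the median added gives 14.8 kcal/mol, 0.2 kcal/mol from the 14.6 kcal/mol at ωB97M-V/def2-TZVP: within that allowance.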